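`COC(=O)[C:1]1=[C:3](C#N)[C@H:5]2O[C@@H:2]1[CH:7]=[CH:9]2>>COC(=O)[C:1]#[C:3]C#N.o1[cH:5][cH:9][cH:7][cH:2]1`

`COc1ccccc1[C:1]1=[C:3](C#N)[C@H:5]2O[C@@H:2]1[CH:7]=[CH:9]2>>COc1ccccc1[C:1]#[C:3]C#N.o1[cH:5][cH:9][cH:7][cH:2]1`

Read from left to right, both reactions drawn here are of one class: each is a retro-Diels-Alder loss of an alkyne from a 7-oxanorbornadiene to a furan.

One swap separates the two structures: the group on C1. In the methoxycarbonyl member, C1 carries a carbonyl carbon, and that carbon bears a doubly bonded oxygen and a methoxy oxygen. In the 2-methoxyphenyl member, C1 is bonded to a benzene ring, with the methoxy group on the ring carbon next to the point of attachment.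

The rest of the reactant is identical in both. It's a bicycle: a six-membered carbon ring running C1, C3, C5, C9, C7, C2, with one oxygen bridging C2 and C5. C1-C3 is a double bond, C3 carries a cyano group, and C9-C7 is the other ring double bond.

Both reactions go the same way. Two bonds break, C5-C3 and C2-C1, and no new connection forms between separate atoms. C1-C3 rises to a triple bond. C5-C9 rises to a double bond, and so does C7-C2. C9-C7 drops to a single bond. The bridging oxygen stays on C2 and C5 and becomes the ring oxygen of furan.

Worth keeping straight: the changed group sits directly on C1, an atom of the breaking bond C2-C1.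

Products: furan, the same in both, plus an alkyne with the varied group on C1 and the cyano group on C3.

The energies at both levels rest on the geometries optimised at B3LYP-D3(BJ)/def2-SVP; for either member a barrier is the height above the reactant at its lowest located minimum; the kind of energy and the medium stay the same throughout: electronic energy, in the gas phase; which barrier is the lower is said only for gaps over 1.0 kcal/mol.

The methoxycarbonyl member comes to a barrier of 30.2 kcal/mol at B3LYP/def2-SVP, the 2-methoxyphenyl member to one of 32.8 kcal/mol; the methoxycarbonyl member's is the lower by 2.6 kcal/mol.

The barriers at B3LYP-D3(BJ)/def2-SVP are 30.8 kcal/mol for the methoxycarbonyl member and 33.4 kcal/mol for the 2-methoxyphenyl member; the gap is 2.6 kcal/mol, and the lower barrier is the methoxycarbonyl member's.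

Set against B3LYP/def2-SVP, B3LYP-D3(BJ)/def2-SVP moves the methoxycarbonyl member's barrier by +0.6 kcal/mol and the 2-methoxyphenyl member's by +0.6 kcal/mol: taken as the 2-methoxyphenyl member's barrier less the methoxycarbonyl member's, the gap is +2.6 kcal/mol before the change and after, no move to the tenth.

Across 202 counted pairs of 157 reactions in this class, by size, the median move is 0.4 kcal/mol for a barrier and 0.2 kcal/mol for a gap, and eight gaps of ten move by 0.4 kcal/mol or less; of the 92 pairs whose gap is called at B3LYP/def2-SVP, the order is kept at B3LYP-D3(BJ)/def2-SVP by 88, turned round by none and too close to call for 4; this pair is one of those counted.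

Turning to a further pair of the class, carry the gap over from B3LYP/def2-SVP to B3LYP-D3(BJ)/def2-SVP unchanged and allow 0.4 kcal/mol, which covers eight cases of ten; the barriers themselves move at least twice as far: 0.4 kcal/mol in the median against 0.2 kcal/mol; the 0.4 kcal/mol comes from the spread of the gaps' moves and holds nothing of the error of either level.

This pair's gap moves by 0.0 kcal/mol, within the 0.4 kcal/mol that eight of ten keep; and the order stands: the lower barrier is the methoxycarbonyl member's at B3LYP/def2-SVP and at B3LYP-D3(BJ)/def2-SVP.

How often such an estimate holds was counted on some computed cases of the class; for further cases it may hold less often.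

B3LYP-D3(BJ)/def2-SVP puts the barriers too low: on the same geometries ωB97M-V/def2-TZVP gives 39.9 kcal/mol for the methoxycarbonyl member and 40.5 kcal/mol for the 2-methoxyphenyl member. By those values the two barriers are too close to rank.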